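`C[C:5]#[CH:2].C[B:1](Cl)[Cl:9]`

The alkyne carries a methyl group on C5 and a hydrogen on C2. Boron B1 carries a methyl group and two chlorines, one of them Cl9. The step as drawn is `C[C:5]#[CH:2].C[B:1](Cl)[Cl:9]>>C/[C:5](=[CH:2]/[B:1](C)Cl)[Cl:9]`. On the right, C5 holds the methyl group and Cl9, while C2 holds its hydrogen and B1, which keeps its methyl group and one chlorine. C2-B1 forms, C5-Cl9 forms and B1-Cl9 breaks. C2-C5 is drawn triple on the left and double on the right. The step drawn here, read from left to right, is a haloboration of an alkyne, boron and the halogen adding to one side over four centres.

How high is the saddle point of this step? What follows is electronic energy at ωB97M-V/def2-TZVP on geometries from B3LYP-D3(BJ)/def2-SVP in the gas phase, with each barrier counted from the separated molecules, wherever nothing else is named. For this step the calculation arrives at a 14.3 kcal/mol barrier at ωB97M-V/def2-TZVP//B3LYP-D3(BJ)/def2-SVP in the gas phase, in electronic energy, above the separated molecules.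

What becomes of that height when the kind of energy changes? The zero-point correction leads to a 15.3 kcal/mol barrier at ωB97M-V/def2-TZVP//B3LYP-D3(BJ)/def2-SVP in the gas phase, in electronic energy with zero-point energy, above the separated molecules. The enthalpy of activation is the difference in enthalpy between the saddle point and the reactants, the heat taken up at constant pressure in reaching that point. Here the step has a 14.5 kcal/mol barrier at ωB97M-V/def2-TZVP//B3LYP-D3(BJ)/def2-SVP in the gas phase, in enthalpy, above the separated molecules. The barrier, counted from the separated molecules, moves by 0.2 kcal/mol when enthalpy takes the place of electronic energy at B3LYP-D3(BJ)/def2-SVP in the gas phase: the two values count as about the same.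

And the free energy? The step now stands at a 27.3 kcal/mol barrier at ωB97M-V/def2-TZVP//B3LYP-D3(BJ)/def2-SVP in the gas phase, in free energy (harmonic, 1 atm), above the separated molecules. The barrier, counted from the separated molecules, rises by 13.0 kcal/mol when free energy (harmonic, 1 atm) takes the place of electronic energy at B3LYP-D3(BJ)/def2-SVP in the gas phase. With the low modes treated apart, the calculation has a 27.3 kcal/mol barrier at ωB97M-V/def2-TZVP//B3LYP-D3(BJ)/def2-SVP in the gas phase, in free energy (low modes after Grimme, 1 atm), above the separated molecules.

What does the standard state do? The harmonic treatment comes to a 25.4 kcal/mol barrier at ωB97M-V/def2-TZVP//B3LYP-D3(BJ)/def2-SVP in the gas phase, in free energy (harmonic, 1 M), above the separated molecules. The barrier, counted from the separated molecules, rises by 11.1 kcal/mol when free energy (harmonic, 1 M) takes the place of electronic energy at B3LYP-D3(BJ)/def2-SVP in the gas phase. The treatment of the low modes comes to a 25.4 kcal/mol barrier at ωB97M-V/def2-TZVP//B3LYP-D3(BJ)/def2-SVP in the gas phase, in free energy (low modes after Grimme, 1 M), above the separated molecules.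

What do other levels give on the same geometries? Keeping the structures of the saddle point and of the minima on both sides as B3LYP-D3(BJ)/def2-SVP gave them, the barrier in electronic energy above the separated molecules in the gas phase is 10.9 kcal/mol at B3LYP-D3(BJ)/def2-SVP, 13.8 kcal/mol at B3LYP-D3(BJ)/def2-TZVP, 13.1 kcal/mol at M06-2X/6-31G(d), 10.3 kcal/mol at PBE0-D3(BJ)/def2-TZVP and 14.3 kcal/mol at ωB97M-V/def2-TZVP. Taking these in turn, with B3LYP-D3(BJ)/def2-SVP as the reference, B3LYP-D3(BJ)/def2-TZVP//B3LYP-D3(BJ)/def2-SVP gives a barrier, counted from the separated molecules, that is 2.9 kcal/mol higher, in electronic energy in the gas phase. Next, with B3LYP-D3(BJ)/def2-SVP as the reference, M06-2X/6-31G(d)//B3LYP-D3(BJ)/def2-SVP gives a barrier, counted from the separated molecules, that is 2.2 kcal/mol higher, in electronic energy in the gas phase. For the remaining one, with B3LYP-D3(BJ)/def2-SVP as the reference, PBE0-D3(BJ)/def2-TZVP//B3LYP-D3(BJ)/def2-SVP moves the barrier, counted from the separated molecules, by no more than 0.6 kcal/mol, in electronic energy in the gas phase: the two values count as about the same.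

What does a surrounding medium do to the saddle point? For toluene, at B3LYP-D3(BJ)/def2-SVP, in electronic energy, a conductor-like polarizable continuum model of toluene in place of the gas phase lowers the barrier, counted from the separated molecules, by 2.2 kcal/mol. The second model of toluene gives its own answer: at B3LYP-D3(BJ)/def2-SVP, in electronic energy, the SMD (solvation model based on density) continuum model of toluene in place of the gas phase lowers the barrier, counted from the separated molecules, by 2.2 kcal/mol. For acetonitrile, at B3LYP-D3(BJ)/def2-SVP, in electronic energy, a conductor-like polarizable continuum model of acetonitrile in place of the gas phase lowers the barrier, counted from the separated molecules, by 4.2 kcal/mol. The second model of acetonitrile gives its own answer too: at B3LYP-D3(BJ)/def2-SVP, in electronic energy, the SMD (solvation model based on density) continuum model of acetonitrile in place of the gas phase lowers the barrier, counted from the separated molecules, by 4.4 kcal/mol.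

Where does the step lead? The path closes with a -14.8 kcal/mol reaction energy at B3LYP-D3(BJ)/def2-SVP in the gas phase, in electronic energy, between the minima at the two ends of the path. The same path closes with a -13.1 kcal/mol reaction energy at ωB97M-V/def2-TZVP//B3LYP-D3(BJ)/def2-SVP in the gas phase, in electronic energy, between the minima at the two ends of the path.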